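Two bonds have to be made in `CC(=O)[CH:2]=[N+:7]=[N-:9].c1coc([C:5]#[CH:3])n1>>CC(=O)[C@H:2]1[N:7]=[N:9][CH:3]=[C:5]1c1ncco1`: C2-C5 and N9-C3. As drawn, from left to right, this step is a 1,3-dipolar cycloaddition of a diazo compound to an alkyne.

On the left stand two separate molecules. One is a diazo ketone: C2 carries one hydrogen and an acetyl group, and it is joined by a double bond to N7, which bears a formal positive charge and is joined in turn to N9, the terminal nitrogen with a formal negative charge. The other is an alkyne: C3 is its terminal carbon, with one hydrogen, and C5 carries an oxazole ring, attached through the ring carbon that lies between the ring oxygen and the ring nitrogen. On the right stands one molecule, built on a five-membered ring of C2, N7, N9, C3 and C5 and free of formal charges. No pair of atoms bonded on the left is apart on the right. C2-N7 drops to a single bond, and C5-C3, a triple bond on the left, drops to a double bond. In the product C2 is a stereocentre, drawn as one configuration, with its hydrogen and acetyl group; C5 carries the oxazole ring, and C3 its hydrogen.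

One set of geometries, optimised at B3LYP-D3(BJ)/def2-SVP, serves both levels; reaction energies are differences between the separate, relaxed molecules of the two sides; electronic energies in the gas phase are used throughout. At M06-2X/def2-TZVP this step's reaction energy is -48.1 kcal/mol; at ωB97M-V/def2-TZVP it is -53.2 kcal/mol; that is a shift of -5.1 kcal/mol. In this class, with 479 steps counted, the median shift is -5.3 kcal/mol, with eight of ten between -6.2 kcal/mol and -4.4 kcal/mol; this step, one of those counted, lies inside that span. On a further step of the class, take 5.3 kcal/mol off the value at M06-2X/def2-TZVP, and the result estimates that step's reaction energy at ωB97M-V/def2-TZVP; 0.9 kcal/mol is the margin (how far that span reaches from its median); the margin is on the shift between the two levels alone, not on how accurate either level is. For this step the rule yields -48.1 kcal/mol less 5.3 kcal/mol, that is -53.4 kcal/mol, where ωB97M-V/def2-TZVP gives -53.2 kcal/mol, a gap of 0.2 kcal/mol, inside the margin.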